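What does each molecule in `CC(C)C[C:7]1=[CH:2][CH:9]=[CH:6][CH2:8][S:10](=O)(=O)[CH2:1]1>>CC(C)C[C:7](/[CH:2]=[CH:9]\[CH:6]=[CH2:8])=[CH2:1].O=[S:10]=O` look like, and which bonds change between the two sides?

Two bonds have to break, C8-S10 and C1-S10, and no pair of atoms unbonded on the left has to be joined. As drawn, from left to right, this step is a cheletropic loss of sulfur dioxide from a 2,7-dihydrothiepine 1,1-dioxide to a hexa-1,3,5-triene whose middle double bond is cis along the chain.

On the left stands `CC(C)C[C:7]1=[CH:2][CH:9]=[CH:6][CH2:8][S:10](=O)(=O)[CH2:1]1`, a seven-membered ring of six carbons and one sulfur, and that sulfur carries two doubly bonded oxygens. In this ring, S10 links the methylene carbons C8 and C1, each of which carries two hydrogens. C7 carries an isobutyl group and no hydrogen, while C2, C9 and C6 carry one hydrogen each.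

On the right stand two separate molecules. One is the open chain `[CH2:8]=[CH:6]/[CH:9]=[CH:2]\[C:7](=[CH2:1])CC(C)C`, whose six main carbons run C1, C7, C2, C9, C6, C8, with a methylene end at C1 and another at C8. The other is sulfur dioxide, `O=[S:10]=O`, in which S10 is bonded to its two oxygens alone.

Between the two sides, C8-C6 rises to a double bond, C9-C2 rises to a double bond, and C7-C1 rises to a double bond. C6-C9 drops to a single bond, and C2-C7 drops to a single bond.

One set of geometries, optimised at B3LYP-D3(BJ)/def2-SVP, serves both levels; electronic energies in the gas phase are used throughout; by reaction energy is meant the difference between the separate, relaxed molecules of the two sides. This step's reaction energy is 8.1 kcal/mol at B3LYP/def2-SVP and 18.0 kcal/mol at B3LYP-D3(BJ)/def2-SVP: a shift of +9.9 kcal/mol. Among the 137 steps counted for this class, the median shift is +8.9 kcal/mol, with eight of ten between +8.4 kcal/mol and +9.9 kcal/mol; among those counted, this step lies at the upper end of that span. Given a further step of the class, the estimate of the reaction energy at B3LYP-D3(BJ)/def2-SVP is the value at B3LYP/def2-SVP plus 8.9 kcal/mol, give or take 1.0 kcal/mol, that span's farthest reach from its median; such a margin covers the move from one level to the other and says nothing of the error left at the second. This step by the rule: 8.1 kcal/mol plus 8.9 kcal/mol comes to 17.0 kcal/mol; the value computed at B3LYP-D3(BJ)/def2-SVP is 18.0 kcal/mol, a gap of 1.0 kcal/mol, inside the margin.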